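Look at the groups around the reacting atoms in `C[N:4]([C:2](CC#N)=[O:9])[Si:6](C)(C)C>>C/[N:4]=[C:2](\CC#N)[O:9][Si:6](C)(C)C`. On the left, N4 carries a methyl group, a trimethylsilyl group through Si6, and the carbonyl carbon C2; C2 in turn bears O9 as its carbonyl oxygen and a methylene group that ends in a cyano group. The step drawn here, read from left to right, is a 1,3-shift of a silyl group from nitrogen to oxygen.

What is the left-hand molecule, then? It is an amide whose nitrogen bears silicon: N4 has three neighbours, and O9 has one, C2, joined to it by a double bond. And the right-hand molecule? It is a silyl imidate: N4 has two neighbours, the methyl carbon and C2, and O9 also has two, C2 and Si6. Which bond is new on the product side? Si6-O9 forms. Which bond is gone? Si6-N4 breaks. Now look at the three-atom unit N4, C2, O9, with C2 at its centre: Si6 is bonded to one end of that unit on the left and to the other end on the right. What happens inside the unit as drawn? N4-C2 rises to a double bond, and C2-O9 drops to a single bond. Neither molecule carries a formal charge.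

The comparison is of electronic energies in the gas phase; one set of geometries, optimised at B3LYP-D3(BJ)/def2-SVP, serves both levels; each reaction energy is taken between the reactant and the product, each at its lowest located minimum. The reaction energy of this step is 4.6 kcal/mol at B3LYP-D3(BJ)/def2-SVP, 2.7 kcal/mol at ωB97M-V/def2-TZVP: a shift of -1.9 kcal/mol. Within the class, over 198 counted steps, the median shift is -1.7 kcal/mol and eight of ten fall between -2.9 kcal/mol and -1.3 kcal/mol; this step, one of those counted, lies inside that span. As to a further step of the class, the class's rule gives that step's reaction energy at ωB97M-V/def2-TZVP as the one at B3LYP-D3(BJ)/def2-SVP less 1.7 kcal/mol; 1.2 kcal/mol is the margin, as far as that span reaches from the median; what the margin covers is the shift's spread among the counted steps, not the error of either level. Applied to this step, the rule turns 4.6 kcal/mol into 2.9 kcal/mol (less 1.7 kcal/mol); at ωB97M-V/def2-TZVP the calculation gives 2.7 kcal/mol, a gap of 0.2 kcal/mol, inside the margin.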